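On seeing `CC1(C)CC(=O)[C@H]1O`, the forecaster thought of a four-membered ring that splits into two pieces. The reaction as drawn is `C[C:8]1(C)[CH2:5][C:4](=O)[C@H:1]1O>>C[C:8](C)=[CH:1]O.O=[C:4]=[CH2:5]`. The reactant is a ring of four carbons. C8 bears two methyl groups, C5 is a methylene, C4 is the carbonyl carbon and C1 bears the hydroxyl group. In the products the enol `C[C:8](C)=[CH:1]O` holds C8 and C1, and `[CH2:5]=[C:4]=O` holds C4 and C5. Two ring bonds break, C8-C5 and C1-C4. C8-C1 rises to a double bond, and C5-C4 rises to a double bond as well.

The forecaster reasoned that stretching C8-C5 would separate charge in a helpful manner. It reasoned that positive charge on C8 would be supported by the two methyl groups, and that negative charge on C5 would spread onto the neighbouring carbonyl oxygen. The forecaster argued that stretching C1-C4 would put negative charge on the carbonyl carbon C4, and that nothing there would support it. It thought that the hydroxyl group on C1 would support positive charge there all the same. The forecaster therefore expected C8-C5 to be the more stretched of the two bonds at the transition state.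

On the barrier, the forecaster judged that such a splitting should be costly, since two sigma bonds would be traded for two fragments that it thought only weakly stabilised. It expected the opening of the small ring and the substituents to take something off that cost. The forecaster assumed that the products would not differ much in energy from the reactant, and that both bonds would be partly broken at the transition state. The forecaster concluded that the transition state should be central.

The energies are electronic energies at B3LYP-D3/TZVP in the gas phase, each side as the set optimised it, each molecule on its own: the energies and the saddle point come from the RGD1 data set, which assigned the saddle point to this reaction with a trained classifier and reports no path followed from it at a DFT level. Ours are the bond orders (Wiberg, IAO basis) and the IAO charges, at B3LYP-D3(BJ)/def2-SVP on the set's geometries.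

The geometry of the saddle point comes first, one breaking bond at a time. The optimised structure has C8-C5 at 2.56 Å at the transition state. On that distance, the forecast of 2.30 Å for C8-C5 was 0.26 Å too short. Its partner across the ring appears as C1-C4 at 1.64 Å. The forecast of 1.90 Å for C1-C4 was 0.26 Å too long.

The bond orders describe the same four atoms in another currency. They show a bond order of 0.32 for C8-C5 and a bond order of 0.74 for C1-C4. The two bonds that stay in the fragments have a bond order of 1.12 for C8-C1 and a bond order of 1.39 for C5-C4. Counted as shares of the whole change, C8-C5 has made 66% of its change in bond order, and C1-C4 has made 21% of its change in bond order. At the transition state, C8-C5 is further along than C1-C4. Averaged, the two breaking bonds have made 44% of their change in bond order on average at the transition state. As to where the saddle point lies between the two sides, the blind forecast that the transition state would be central holds: the saddle point is central.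

Now the energies. The calculation finds a reaction energy that comes to 17.4 kcal/mol. At this level, the separate products lie higher in energy, relative to the reactant, than the forecaster had assumed. For the back reaction there is a reverse barrier of 23.6 kcal/mol above the separate products. The splitting itself has a barrier above the reactant that comes to 41.0 kcal/mol. For this height, the blind forecast of 45.0 kcal/mol for the barrier was 4.0 kcal/mol too high.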